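The forecaster thought at once of a small charged ring that should open easily. Let me lay out what I see before I go on. The reactant is `C=[C:9]1[CH-:8][N@@+:1]1(C)N`. It is a ring of three atoms: N1, C8 and C9. N1 carries a formal positive charge, a methyl group and an amino group. C8 carries a formal negative charge. C9 carries a methylene group outside the ring. The product is `C=[C:9]=[CH:8][N:1](C)N`. It has no ring and no formal charges. I commit to the bond changes. N1-C9 breaks. C8-C9 rises to a double bond. C9 ends up in the middle of two double bonds in a row.

Now the forecast, step by step. The forecaster reasoned that the lone pair on C8 would push toward C9, and that the electrons of the ring bond would stay on N1. It reasoned that both formal charges should vanish at once, so the drive toward the product should be large. The forecaster mistakenly judged that the lone pair on C8, which in fact points out of the ring plane, would already be lined up with the in-plane bond it displaces, so it reasoned that the electrons should need only a small rearrangement. From a strongly downhill step it expected an early transition state. It expected the ring bond to be stretched only partway at that point. It expected a small barrier.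

I turn to the calculation. Geometry comes before energy. The ring bond starts at an N1-C9 distance of 1.48 Å at the reactant end of the path. The saddle point has an N1-C9 distance of 1.73 Å at the transition state. On that stretch, the forecast of 1.92 Å for N1-C9 was 0.19 Å too long. The motion there is marked by a single imaginary frequency of 590i cm-1, and the path has a single stage.

Next I ask how the electrons stand. A word on terms: by bond order is meant the Wiberg bond order in the IAO basis, by charge the IAO charge, at B3LYP-D3(BJ)/def2-SVP. The optimised saddle point shows a bond order of 0.57 for N1-C9 at the transition state and a bond order of 1.50 for C8-C9. Measured along the whole change, N1-C9 has made 38% of its change in bond order. Where the saddle point lies on the path: the blind forecast that the transition state would be early holds: this is an early transition state.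

I check the charges in pairs. N1 goes from a charge of 0.10 e on N1 at the reactant end of the path to a charge of 0.04 e on N1 at the transition state. C9 goes from a charge of 0.12 e on C9 at the reactant end of the path to a charge of 0.18 e on C9 at the transition state.

Now the energies. The convention: what follows is electronic energy at ωB97M-V/def2-TZVP on geometries from B3LYP-D3(BJ)/def2-SVP in the gas phase wherever nothing else is named, with each barrier counted from the minimum at the reactant end of the path. Across the step I find a reaction energy of -44.9 kcal/mol in electronic energy between the minima at the two ends of the path at ωB97M-V/def2-TZVP//B3LYP-D3(BJ)/def2-SVP in the gas phase. The climb comes out as a barrier of 9.1 kcal/mol in electronic energy above the minimum at the reactant end of the path at ωB97M-V/def2-TZVP//B3LYP-D3(BJ)/def2-SVP in the gas phase. The blind forecast of 9.0 kcal/mol for the barrier in electronic energy above the minimum at the reactant end of the path at ωB97M-V/def2-TZVP//B3LYP-D3(BJ)/def2-SVP in the gas phase was 0.1 kcal/mol too low, which counts as a hit.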